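On seeing the structures, the forecaster thought of a chain of three nitrogens set against a carbon-carbon triple bond. The step is drawn as `C[N:9]=[N+:7]=[N-:3].c1coc([C:6]#[CH:8])c1>>C[n:9]1[n:7][n:3][cH:8][c:6]1-c1ccco1`. The step drawn here, read from left to right, is a 1,3-dipolar cycloaddition of an azide to an alkyne. Partner A is `C[N:9]=[N+:7]=[N-:3]`, which bears N3, N7 and N9, and partner B is `[CH:8]#[C:6]c1ccco1`, which bears C6 and C8. In partner A the methyl group sits on N9, N7 stands in the middle of the chain, and N3 is the free end. In partner B the furan ring sits on C6, and C8 is the terminal alkyne carbon that bears hydrogen. Two bonds form, N9-C6 and N3-C8, and they close a five-membered ring of three nitrogens and two carbons. In the product the methyl group and the furan ring stand on adjacent ring atoms, N9 and C6.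

The forecaster judged that neither partner was strongly activated. It reasoned that the azide was an electron-neutral dipole and that the alkyne carried only a modestly donating group. Conjugation with the furan ring should lower the barrier somewhat by stabilising radical-like character at C6. The methyl group beside the furan ring in this isomer should raise it slightly. The forecaster expected the contact between the unsubstituted termini N3 and C8 to be the tighter one at the transition state. N9 and C6 should stay further apart because of the methyl group beside the furan ring and because conjugation should leave C6 the less bonded centre. The forecaster reasoned that a strongly exothermic step that still had to distort both linear fragments would put the transition state midway along the path.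

The calculation locates a saddle point with a single imaginary frequency of 436i cm-1. In that motion, N9-C6 makes up 36% of the stretching of the two forming bonds in the imaginary mode, and N3-C8 makes up 64% of the stretching of the two forming bonds in the imaginary mode. The optimised geometry has N9-C6 at 2.23 Å at the transition state. The forecast of 2.32 Å for N9-C6 came out 0.09 Å too long, which counts as a hit. On the side of the unsubstituted termini, the structure has N3-C8 at 2.13 Å. The forecast of 2.12 Å for N3-C8 came out 0.01 Å too short, which counts as a hit. The finished ring has N9-C6 at 1.37 Å at the product end of the path and N3-C8 at 1.36 Å.

The electrons come next. Charges are IAO charges and bond orders are Wiberg bond orders in the IAO basis, at B3LYP-D3(BJ)/def2-SVP. The forming bonds carry an N9-C6 bond order of 0.26 at the transition state and an N3-C8 bond order of 0.32. The old skeleton of the two partners keeps an N9-N7 bond order of 1.47, an N7-N3 bond order of 2.12 and a C6-C8 bond order of 2.45. The nitrogen end bearing the methyl group carries a charge of -0.29 e on N9 at the reactant end of the path and then a charge of -0.20 e on N9 at the transition state. The free nitrogen end carries a charge of -0.20 e on N3 at the reactant end of the path and then a charge of -0.15 e on N3 at the transition state. On the alkyne, the carbon bearing the furan ring has a charge of -0.04 e on C6 at the reactant end of the path and then a charge of -0.03 e on C6 at the transition state. The terminal carbon has a charge of -0.21 e on C8 at the reactant end of the path and then a charge of -0.20 e on C8 at the transition state. Counted over the whole path, N9-C6 stands at 21% of its change in bond order, and N3-C8 stands at 23% of its change in bond order. The two forming bonds have made 22% of their change in bond order on average; the same structure has a synchronicity of 0.94 at the transition state. The blind forecast that the transition state would be central does not hold: the transition state is early.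

The energy of this structure can be read in parts. Here the level is ωB97M-V/def2-TZVP//B3LYP-D3(BJ)/def2-SVP in the gas phase, energies are told in electronic energy and a barrier is measured from the separated molecules, save where something else is named. Partner A needs 18.1 kcal/mol of electronic energy to distort partner A into its transition-state shape at B3LYP-D3(BJ)/def2-SVP in the gas phase. Partner B needs 9.0 kcal/mol of electronic energy to distort partner B into its transition-state shape at B3LYP-D3(BJ)/def2-SVP in the gas phase. The contact itself brings an electronic interaction energy of -13.5 kcal/mol between the two distorted partners at the transition state at B3LYP-D3(BJ)/def2-SVP in the gas phase. Over the whole step the calculation has a -75.9 kcal/mol reaction energy between the separate, relaxed molecules of the two sides, in electronic energy at ωB97M-V/def2-TZVP//B3LYP-D3(BJ)/def2-SVP in the gas phase. The climb appears first as a 13.5 kcal/mol barrier above the separated molecules, in electronic energy at B3LYP-D3(BJ)/def2-SVP in the gas phase. The reference figure for it is an 18.9 kcal/mol barrier above the separated molecules, in electronic energy at ωB97M-V/def2-TZVP//B3LYP-D3(BJ)/def2-SVP in the gas phase. The blind forecast of 26.5 kcal/mol for the barrier in electronic energy above the separated molecules at ωB97M-V/def2-TZVP//B3LYP-D3(BJ)/def2-SVP in the gas phase came out 7.6 kcal/mol too high.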